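Question: for the step `c1cccc(-c2nc(ncc2)Nc2cc(C(=O)N(c3cc(-n4cnc(C)c4)cc([c:4]3)/C=C/C(O)=O)C[CH:8]=[CH2:9])ccc2C)c1>>c1c(cc(/C=C/C(=O)O)[c:4]2[CH2:9][CH:8]CN(C(=O)c3cc(Nc4nc(ccn4)-c4ccccc4)c(C)cc3)c21)-n1cc(nc1)C`, how long is the forming bond at the transition state, and how high is the barrier?

C4 is the radical carbon of the central benzene ring. One ring neighbour of C4 bears the acrylic acid group, and the other bears the nitrogen of a tertiary amide. That nitrogen carries an aroyl group and the allyl group, whose terminal carbon is C9 and whose inner alkene carbon is C8. The imidazolyl group stands on the same ring, away from C4. C9-C4 forms and C9-C8 becomes single, and the product as drawn has its radical at C8. What happens here is an attack of an aryl radical on an allyl group that closes a six-membered ring.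

The forecaster reasoned that the aryl radical is very reactive and that turning a pi bond into a sigma bond would release much energy. It expected an early transition state with a long forming bond. The forecaster reasoned that the short tether would lift the barrier above that of an intermolecular addition to a terminal alkene. It thought the allyl arm must swing over the ring and the amide nitrogen must twist. It expected the ring constraint to tighten the forming bond slightly.

The alkene in the reactant appears with C9-C8 of length 1.32 Å in the path's first minimum. The calculation gives a C9-C4 separation of 2.35 Å at the saddle and C9-C8 at 1.34 Å at the saddle point. For the forming bond, the forecast of 2.27 Å for C9-C4 ended up 0.08 Å too short.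

How high is the step? Values are gas-phase electronic energy, counted from the minimum at the start of the path. A neural network potential named OrbMol v2 yielded both energies and geometries. The calculation arrives at a barrier that comes to 2.7 kcal/mol. The blind guess of 8.0 kcal/mol for the barrier came out 5.3 kcal/mol too high. The path was traced from a single starting conformer.

The product side shows C9-C4 of length 1.51 Å at the path's product end and C9-C8 at 1.49 Å in the path's last minimum. This step carries a -40.2 kcal/mol reaction energy from the first minimum to the last. The potential was built to copy ωB97M-V/def2-TZVPD.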